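`CC(=O)c1ccc([C:1]2=[CH:4][CH2:5][N:7]=[N:2][CH2:3]2)cc1`

The bonds to settle are C5-N7, C3-N2, C5-C4, C1-C3, N2-N7 and C4-C1, in this reaction: `CC(=O)c1ccc([C:1]2=[CH:4][CH2:5][N:7]=[N:2][CH2:3]2)cc1>>CC(=O)c1ccc([C:1]([CH:4]=[CH2:5])=[CH2:3])cc1.[N:7]#[N:2]`.

As drawn, from left to right, this step is a retro-Diels-Alder loss of dinitrogen from a 3,6-dihydropyridazine to a diene.

What is the reactant? It holds a six-membered ring of four carbon atoms and two nitrogen atoms. Read round from C1: a double bond joins C1 to C4, a single bond joins C4 to the methylene carbon C5, and C5 is bonded to N7. A double bond joins N7 to N2, N2 is bonded to the methylene carbon C3, and C3 closes the ring at C1. So C3 and C5 are the two ring carbons bonded to nitrogen, and C1 and C4 stand between them.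

What sits at these atoms? C1 carries a benzene ring, and that benzene ring has an acetyl group para to C1. C4 bears one hydrogen, and C3 and C5 bear two each. N2 and N7 bear no hydrogen. No bond of the benzene ring or of the acetyl group stands among those that change.

Which bonds are lost? C5-N7 breaks and C3-N2 breaks: two bonds, each between a ring carbon and a ring nitrogen. No pair of atoms that is unbonded in the reactant becomes bonded in the products.

Which bonds change their order? C5-C4 rises to a double bond. C1-C3 rises to a double bond. C4-C1 drops to a single bond. N2-N7, a double bond in the ring, is a triple bond in the dinitrogen molecule.

What is new in the products? The organic product is an open-chain diene: C3 and C5 are now methylene ends, and C1 still bears the benzene ring. The two nitrogen atoms stand apart as dinitrogen.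

Both barriers count from the reactant at its lowest located minimum, at B3LYP-D3(BJ)/def2-SVP in the gas phase, with geometries and harmonic frequencies of that level; in this class one molecule passes through the saddle point.

Vibrations keep half a quantum each even at absolute zero: the zero-point energy; its change on the way to the saddle point goes into the barrier.

This reaction's barrier: 9.8 kcal/mol in electronic energy, 8.0 kcal/mol with zero-point energy; the correction is -1.8 kcal/mol.

337 reactions of the class are counted: their median correction is -1.8 kcal/mol, and four of five run from -2.0 kcal/mol to -1.6 kcal/mol.

Among these reactions a correction of -1.8 kcal/mol brought the electronic barrier to the one with zero-point energy, within a margin of 0.2 kcal/mol, in at least four cases in five.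

Here: 8.0 kcal/mol with the median correction, 8.0 kcal/mol by the calculation: 0.0 kcal/mol apart, inside the margin.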